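Start with the groups around the reacting atoms, as you can read them off the step as drawn: `c1cc([C:1]2=[CH:10][C:9](=[O:3])[C:5](=[O:7])[O:6]2)ccc1C1OCCO1>>c1cc([C:1]([CH:10]=[C:9]=[O:3])=[O:6])ccc1C1OCCO1.[C-:5]#[O+:7]`. As drawn, from left to right, this step is a loss of carbon monoxide from a furan-2,3-dione to an alpha-oxoketene. What does the reactant hold? It holds a five-membered ring of four carbons and one oxygen: C1, C10, C9, C5 and O6. What sits on those atoms? C1 carries the aryl group and is double-bonded to C10, and C10 bears one hydrogen. C9 carries the carbonyl oxygen O3, and its neighbour C5 carries the carbonyl oxygen O7. O6 is the ring oxygen, bonded to C5 and to C1. And the aryl group? It is a benzene ring with a dioxolane ring at the para position, attached through the carbon that lies between the two dioxolane oxygens. That whole group is drawn unchanged on both sides of the arrow.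

Which bonds break? Two of them: O6-C5 and C5-C9. Both are bonds of C5, and the five-membered ring is open once they are gone. C5 is then bonded to O7 alone, and C5-O7 is drawn as the triple bond of carbon monoxide, with a formal negative charge on C5 and a formal positive charge on O7. What is new in the other product? O6-C1 rises to a double bond, C10-C1 drops to a single bond, and C9-C10 rises to a double bond. C1 now bears the aryl group and a ketone oxygen, O6, while C9 is bonded to C10 and O3 alone, with a double bond to each.

In this class one molecule passes through the saddle point; level, geometries and harmonic frequencies: B3LYP-D3(BJ)/def2-SVP, gas phase; both barriers count from the reactant at its lowest located minimum. Zero-point energy is what a molecule's vibrations keep at absolute zero; a barrier takes in its change from starting point to saddle point. This reaction's barrier: 28.6 kcal/mol in electronic energy, 25.9 kcal/mol with zero-point energy; the correction is -2.7 kcal/mol. 313 reactions of the class are counted: their median correction is -2.8 kcal/mol, and four of five run from -3.0 kcal/mol to -2.5 kcal/mol. Taking 2.8 kcal/mol off the electronic barrier of each of these reactions gave the one with zero-point energy to within 0.3 kcal/mol in at least four cases in five: the margin to keep. What the median correction gives here, 25.8 kcal/mol, misses the computed 25.9 kcal/mol by 0.1 kcal/mol: inside the margin.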